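The tert-butyl member: `CC(C)(C)[C:2]([S:7][CH2:6][CH:5]=[CH2:3])=[CH2:1]>>CC(C)(C)[C:2](=[S:7])[CH2:1][CH2:3][CH:5]=[CH2:6]`

The 2-pyridyl member: `c1ccc([C:2]([S:7][CH2:6][CH:5]=[CH2:3])=[CH2:1])nc1>>c1ccc([C:2](=[S:7])[CH2:1][CH2:3][CH:5]=[CH2:6])nc1`

One class holds both reactions shown: taken from left to right as drawn, either one is a Claisen-type [3,3]-sigmatropic rearrangement of an allyl vinyl or allyl aryl ether, sulfide or amine.

Same core in both the tert-butyl member and the 2-pyridyl member: on the left-hand side, C2 carries a double bond to the methylene end C1 and a single bond to the sulfur S7, and S7 carries an allyl chain of C6, C5 and C3, with its double bond between C5 and C3. Each left-hand side is therefore an allyl vinyl sulfide with a substituent on C2. Each right-hand side is a thioketone: C2 is double-bonded to S7 and carries a chain of C1, C3, C5 and C6 that ends in a terminal alkene. The changes are the same for both. C1-C3 forms, and S7-C6 breaks. C2-S7 rises to a double bond, and C1-C2 drops to a single bond. C6-C5 rises to a double bond, and C5-C3 drops to a single bond. The one group that differs stands on C2: in the tert-butyl member a tert-butyl group, joined through its quaternary carbon; in the 2-pyridyl member a pyridine ring, joined through the ring carbon next to the nitrogen. C2 is an atom whose bonds change, so on both sides the group sits directly on a reacting atom.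

Structures are not part of the comparison: reactants and products are those optimised at B3LYP-D3(BJ)/def2-SVP for both levels; right-hand side less left-hand side, taken between the reactant and the product, each at its lowest located minimum: that is either member's reaction energy; neither the kind of energy nor the medium changes: each number is an electronic reaction energy in the gas phase; a difference of 1.0 kcal/mol or less is too close to call; above that, the lower reaction energy is the more negative or less positive one.

At B3LYP/def2-SVP the reaction energy of the tert-butyl member is -5.7 kcal/mol and that of the 2-pyridyl member -8.1 kcal/mol, so that the 2-pyridyl member lies 2.4 kcal/mol lower.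

At B3LYP-D3(BJ)/def2-SVP, -6.1 kcal/mol is computed as the reaction energy of the tert-butyl member, -7.2 kcal/mol as that of the 2-pyridyl member; the difference comes to 1.1 kcal/mol, and the lower value belongs to the 2-pyridyl member.

The 2-pyridyl member's reaction energy less the tert-butyl member's equals the energy of an exchange on paper, in which the 2-pyridyl member's reaction runs forwards and the tert-butyl member's backwards.

The tert-butyl member's reaction energy shifts by -0.4 kcal/mol between B3LYP/def2-SVP and B3LYP-D3(BJ)/def2-SVP; the 2-pyridyl member's shifts by +0.9 kcal/mol; the difference was -2.4 kcal/mol and becomes -1.1 kcal/mol: a change of 1.3 kcal/mol.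

For this class the count runs over 1,479 pairs, which draw on 1,517 reactions: the median sizes are 1.5 kcal/mol for the shift of a reaction energy and 0.7 kcal/mol for the change of a difference; in eight pairs out of ten the change stays at 1.5 kcal/mol or less; ranking is possible at B3LYP/def2-SVP for 1,088 pairs: at B3LYP-D3(BJ)/def2-SVP the ranking comes out the same in 931, opposite in 5, too close to call in 152; that count includes this pair.

If a further pair from the class is to be judged, carry the difference at B3LYP/def2-SVP over unchanged; eight times out of ten the difference at B3LYP-D3(BJ)/def2-SVP lies within 1.5 kcal/mol of that; the lower member stays the lower in 931 of 1,088 pairs that can be ranked; for a single reaction energy the median shift is 1.5 kcal/mol, two times the difference's 0.7 kcal/mol or more; the counts compare one setting with the other and give no verdict on either level.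

The rule, applied to this pair, misses by 1.3 kcal/mol, within the 1.5 kcal/mol allowed; the ranking is the same both times: the 2-pyridyl member lies lower at B3LYP/def2-SVP and at B3LYP-D3(BJ)/def2-SVP.

How often such an estimate holds was counted on some computed cases of the class; for further cases it may hold less often.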